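Read the two partners as drawn in `CS[c:9]1o[cH:2][cH:8][cH:1]1.COC(=O)OC[CH:4]=[O:5]>>COC(=O)OC[C@H:4]1[C@@H:2]2O[C@@:9](SC)([CH:1]=[CH:8]2)[O:5]1`. On the five-membered ring, a methylthio group sits on C9, right beside the ring oxygen, and C9 is also bonded to C1. C2, on the other side of that ring oxygen, carries a hydrogen and is bonded to C8. The aldehyde carbon C4 carries a hydrogen and a methylene group that bears a methyl carbonate group. O5 is the aldehyde oxygen, doubly bonded to C4.

The step drawn here, read from left to right, is a hetero-Diels-Alder reaction of a diene with a heterodienophile.

Which bonds must change? Two bonds form: C2-C4 and C9-O5. C4-O5 drops to a single bond. C2-C8 and C1-C9 drop to single bonds, and C8-C1 rises to a double bond. In the product, C9 carries sulfur and two oxygens.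

The calculation locates the saddle point at B3LYP-D3(BJ)/def2-SVP; there the reacting atoms form a ring of six atoms, and the transition state is endo. The minima on both sides were optimised at that level too, and each further level here is a single point on those geometries. How high is the barrier at each level, and on which side of zero does the reaction energy lie?

What follows is electronic energy at B3LYP-D3(BJ)/def2-SVP in the gas phase, with each barrier counted from the separated molecules, wherever nothing else is named. The step has a barrier that comes to 14.0 kcal/mol above the separated molecules, in electronic energy at B3LYP-D3(BJ)/def2-SVP in the gas phase. Its overall balance is a reaction energy that comes to 1.6 kcal/mol between the separate, relaxed molecules of the two sides, in electronic energy at B3LYP-D3(BJ)/def2-SVP in the gas phase.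

What does B3LYP-D3(BJ)/def2-TZVP make of these structures? A single point there yields a barrier that comes to 18.4 kcal/mol above the separated molecules, in electronic energy at B3LYP-D3(BJ)/def2-TZVP//B3LYP-D3(BJ)/def2-SVP in the gas phase. The balance of the step reads as a reaction energy that comes to 7.3 kcal/mol between the separate, relaxed molecules of the two sides, in electronic energy at B3LYP-D3(BJ)/def2-TZVP//B3LYP-D3(BJ)/def2-SVP in the gas phase. From B3LYP-D3(BJ)/def2-SVP to B3LYP-D3(BJ)/def2-TZVP//B3LYP-D3(BJ)/def2-SVP the barrier, counted from the separated molecules, rises by 4.4 kcal/mol; both barriers are in electronic energy in the gas phase.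

And PBE0-D3(BJ)/def2-TZVP? On the same geometries the step has a barrier that comes to 14.4 kcal/mol above the separated molecules, in electronic energy at PBE0-D3(BJ)/def2-TZVP//B3LYP-D3(BJ)/def2-SVP in the gas phase. Its balance is a reaction energy that comes to -1.6 kcal/mol between the separate, relaxed molecules of the two sides, in electronic energy at PBE0-D3(BJ)/def2-TZVP//B3LYP-D3(BJ)/def2-SVP in the gas phase. From B3LYP-D3(BJ)/def2-SVP to PBE0-D3(BJ)/def2-TZVP//B3LYP-D3(BJ)/def2-SVP the barrier, counted from the separated molecules, moves by 0.4 kcal/mol: the two values count as about the same; both barriers are in electronic energy in the gas phase.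

What of ωB97X-D/6-311+G(d,p)? This single point yields a barrier that comes to 17.7 kcal/mol above the separated molecules, in electronic energy at ωB97X-D/6-311+G(d,p)//B3LYP-D3(BJ)/def2-SVP in the gas phase. The balance of the step is a reaction energy that comes to 0.5 kcal/mol between the separate, relaxed molecules of the two sides, in electronic energy at ωB97X-D/6-311+G(d,p)//B3LYP-D3(BJ)/def2-SVP in the gas phase. From B3LYP-D3(BJ)/def2-SVP to ωB97X-D/6-311+G(d,p)//B3LYP-D3(BJ)/def2-SVP the barrier, counted from the separated molecules, rises by 3.7 kcal/mol; both barriers are in electronic energy in the gas phase.

The remaining question concerns ωB97X-D/def2-TZVP. The saddle point there has a barrier that comes to 20.0 kcal/mol above the separated molecules, in electronic energy at ωB97X-D/def2-TZVP//B3LYP-D3(BJ)/def2-SVP in the gas phase. For the step as a whole the calculation has a reaction energy that comes to 2.7 kcal/mol between the separate, relaxed molecules of the two sides, in electronic energy at ωB97X-D/def2-TZVP//B3LYP-D3(BJ)/def2-SVP in the gas phase. From B3LYP-D3(BJ)/def2-SVP to ωB97X-D/def2-TZVP//B3LYP-D3(BJ)/def2-SVP the barrier, counted from the separated molecules, rises by 6.0 kcal/mol; both barriers are in electronic energy in the gas phase. Outside that comparison, ωB97M-V/def2-TZVP, which benchmarks usually find more accurate, gives this step a reaction energy of -2.2 kcal/mol on the same geometries. In electronic energy the step is therefore downhill, not uphill.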